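The forecaster could see the drawn structures, the bonds that change, the level and the medium, and it could see no number of the calculation. What, then, is drawn? The step reads `C[C:9]1(C)[S:8][CH:6]=[CH:2][CH:5]=[C:4]1c1cccc([N+](=O)[O-])c1>>C[C:9](C)=[C:4](c1cccc([N+](=O)[O-])c1)/[CH:5]=[CH:2]\[CH:6]=[S:8]`.

The sulfur-containing ring of the reactant has six atoms. Going round it from sulfur, the atoms are S8, C6, C2, C5, C4 and C9. C9 carries two methyl groups, C4 carries a nitrophenyl group, and C6, C2 and C5 each carry one hydrogen. S8-C9 breaks. S8-C6, C9-C4 and C5-C2 each rise to a double bond, while C4-C5 and C2-C6 each drop to a single bond. In the open product, the chain runs from C9 through C4, C5, C2 and C6 to S8. C9 keeps its two methyl groups and C4 keeps the nitrophenyl group. As drawn, from left to right, this step is a six-electron ring opening of a 2H-thiopyran, in which the bond from sulfur to the saturated ring carbon breaks, to an open-chain thiocarbonyl compound with a cis middle double bond. Nothing in the drawing gives a length or an energy, and these have to be reasoned toward.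

What should the climb cost? The forecaster reasoned from the oxygen analogues of this ring. Sulfur should need more activation than oxygen because its thiocarbonyl should be the poorer one. The two methyl groups on C9 should offset part of that extra cost. The forecaster judged that these effects would yield one definite figure for the enthalpy of activation.

What should the transition state look like? A carbon-sulfur double bond was thought to be a poor partner, so the open form should lie uphill of the ring. That should push the transition state toward the product. The forecaster pictured a transition structure that would still be recognizably cyclic. It reasoned that S8-C9 would stretch by only part of its reactant length. The forecaster concluded that the transition state would be central.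

How long is the breaking bond at the saddle point? The calculation places S8-C9 at 1.87 Å at the reactant end of the path and S8-C9 at 2.65 Å at the transition state. The forecast of 2.35 Å for S8-C9 is 0.30 Å shorter than the calculated value.

With that length settled, the next question is the state of the bonds around the ring. By bond order is meant the Wiberg bond order in the IAO basis, by charge the IAO charge, at B3LYP-D3(BJ)/def2-SVP. Along the path the bonds change in one stage. The saddle point has S8-C9 with a bond order of 0.27 at the transition state, S8-C6 with a bond order of 1.58 and C9-C4 with a bond order of 1.42. Around the ring stand C5-C2 with a bond order of 1.48, C4-C5 with a bond order of 1.29 and C2-C6 with a bond order of 1.34. On the sulfur end of the breaking bond the calculation has a charge of 0.17 e on S8 at the reactant end of the path and a charge of -0.05 e on S8 at the transition state. On the carbon end there are a charge of -0.01 e on C9 at the reactant end of the path and a charge of 0.12 e on C9 at the transition state. S8-C9 has covered 74% of the way to its product bond order. The blind forecast that the transition state would be central does not hold: this is a late transition state.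

What does the whole opening cost? Energies are given in enthalpy at ωB97M-V/def2-TZVP//B3LYP-D3(BJ)/def2-SVP in the gas phase, unless something else is named, and a barrier is counted from the reactant at its lowest located minimum. The opening carries a reaction energy in enthalpy between the separate, relaxed molecules of the two sides at ωB97M-V/def2-TZVP//B3LYP-D3(BJ)/def2-SVP in the gas phase that comes to 19.2 kcal/mol.

Does the medium move the barrier? Going from the gas phase to the SMD (solvation model based on density) continuum model of acetonitrile at B3LYP-D3(BJ)/def2-SVP, in electronic energy, moves the barrier, counted from the reactant at its lowest located minimum, by 0.5 kcal/mol, which counts as about the same. Going from the gas phase to the SMD (solvation model based on density) continuum model of toluene at B3LYP-D3(BJ)/def2-SVP, in electronic energy, moves the barrier, counted from the reactant at its lowest located minimum, by 0.5 kcal/mol, which counts as about the same.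

How high, then, is the climb itself? On the geometries optimised at B3LYP-D3(BJ)/def2-SVP, the saddle point's and those of the minima on both sides, the barrier in enthalpy above the reactant at its lowest located minimum in the gas phase comes to 21.4 kcal/mol at B3LYP-D3(BJ)/def2-SVP, 20.7 kcal/mol at B3LYP-D3(BJ)/6-31G(d), 21.7 kcal/mol at B3LYP-D3(BJ)/def2-TZVP, 28.0 kcal/mol at M06-2X/def2-TZVP and 29.4 kcal/mol at ωB97M-V/def2-TZVP. The blind forecast of 30.0 kcal/mol for the barrier in enthalpy above the reactant at its lowest located minimum at ωB97M-V/def2-TZVP//B3LYP-D3(BJ)/def2-SVP in the gas phase lies 0.6 kcal/mol over the calculated value and counts as a hit.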